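I read the groups off the drawing: `CO[C:4](=[O:6])[N-:3][N+:5]#[C:1]c1ccc(F)cc1>>CO[c:4]1[o:6][c:1](-c2ccc(F)cc2)[n:5][n:3]1`. C1 carries the para-fluorophenyl ring and is triply bonded to N5. N5 bears the formal plus charge. Its neighbour N3 bears the formal minus charge. N3 is bonded to C4, and C4 carries the methoxy group and the carbonyl oxygen O6. The step drawn here, read from left to right, is a ring closure of an N-acyl nitrile imine to a 1,3,4-oxadiazole. The ring closes through the carbonyl oxygen of the alkoxycarbonyl group on nitrogen, not through that group's alkoxy oxygen.

Now I list the changes. C1-O6 forms. That is the one new bond in the drawing. C4-O6 drops to a single bond. N3-C4 gains double-bond character. C1-N5 drops from a triple bond to a double bond. The product has a five-membered ring.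

I put the open points as questions. How far has C1-O6 come at the saddle point? What happens to the charges on the two closing atoms? How high is the climb, and where does the step end?

I start with the distance. The saddle point shows a C1-O6 distance of 2.23 Å at the transition state. The finished ring has a C1-O6 distance of 1.38 Å at the product end of the path.

Next come the bond orders. The charges are IAO charges and the bond orders are of Wiberg's kind, in the IAO basis, at B3LYP-D3(BJ)/def2-SVP. The calculation has C1-O6 with a bond order of 0.23 at the transition state, N3-C4 with a bond order of 1.19 and C4-O6 with a bond order of 1.55. C1-O6 stands at 19% of its change in bond order. This is an early transition state, and along the path the bonds change in one stage.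

I turn to the two closing atoms. Which charges do they carry? The path begins with 0.10 e on C1 at the reactant end of the path and -0.49 e on O6. Beside these I place 0.21 e on C1 at the transition state and -0.48 e on O6.

Now the energy. Unless something else is named, an energy here is an enthalpy at ωB97M-V/def2-TZVP on geometries from B3LYP-D3(BJ)/def2-SVP in the gas phase, and a barrier is counted from the minimum at the reactant end of the path. How high is the climb? The calculation gives a 6.1 kcal/mol barrier at ωB97M-V/def2-TZVP//B3LYP-D3(BJ)/def2-SVP in the gas phase, in enthalpy, above the minimum at the reactant end of the path. Where does the step end? I arrive at a -33.0 kcal/mol reaction energy at ωB97M-V/def2-TZVP//B3LYP-D3(BJ)/def2-SVP in the gas phase, in enthalpy, between the minima at the two ends of the path.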